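`C/[N:3]=[CH:9]/[CH:5]=[C:1](/C)[O:6][C:4](C)=O>>C[N:3](/[CH:9]=[CH:5]\[C:1](C)=[O:6])[C:4](C)=O`

`C/[N:3]=[C:9](c1ccoc1)/[CH:5]=[C:1](/C)[O:6][C:4](C)=O>>C[N:3](/[C:9](c1ccoc1)=[CH:5]\[C:1](C)=[O:6])[C:4](C)=O`

The two reactions drawn here belong to one class: read from left to right, each is a 1,5-shift of an acyl group from oxygen to nitrogen.

The single change between the two structures sits on C9: the hydrogen member has a hydrogen there, and the 3-furyl member has a 3-furyl group, a five-membered ring of four carbons and one oxygen, joined to C9 through a ring carbon. The rest of the two starting molecules is drawn alike. Each is an imine and an enol acetate in one molecule. Reading along the chain, N3 carries a methyl group and is double-bonded to C9, and C9 is joined to C5. C5 is double-bonded to C1, which carries a methyl group and O6. O6 holds the acetyl group through its carbonyl carbon, C4.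

In both members, N3-C4 forms and O6-C4 breaks. Along the chain, N3-C9 drops to a single bond, C9-C5 rises to a double bond, C5-C1 drops to a single bond and C1-O6 rises to a double bond. C9 belongs to neither the bond that forms nor the bond that breaks. It is bonded directly to N3, so the varied group sits next to an atom that gains a bond.

Each product has N3 carrying its methyl group, the acetyl group and C9, which makes it an enamide. C1 is now a ketone carbon bearing a methyl group, with O6 as its carbonyl oxygen. In the 3-furyl member, the ring stays on C9 in the product.

One set of geometries, from B3LYP-D3(BJ)/def2-SVP, serves both kinds of energy, and the harmonic frequencies come from there too; at 1.0 kcal/mol or less a gap counts as too close to call; either member's barrier starts from the reactant at its lowest located minimum; all barriers here come from one level, B3LYP-D3(BJ)/def2-SVP, in the gas phase; 298.15 K and 1 atm, ideal gas, are the conditions of the free energies. The hydrogen member comes to a barrier of 8.2 kcal/mol in electronic energy, the 3-furyl member to one of 7.4 kcal/mol; at 0.8 kcal/mol apart the two are too close to call. In free energy, the hydrogen member has a barrier of 10.3 kcal/mol and the 3-furyl member one of 9.0 kcal/mol; between the two lies a gap of 1.3 kcal/mol, the 3-furyl member being the lower. Going from electronic energy to free energy, the barrier of the hydrogen member moves by +2.1 kcal/mol, that of the 3-furyl member by +1.6 kcal/mol; taken as the 3-furyl member's barrier less the hydrogen member's, the gap is -0.8 kcal/mol in electronic energy and -1.3 kcal/mol in free energy, a move of 0.5 kcal/mol. Across 171 counted pairs of 150 reactions in this class, a single barrier moves by a median of 2.2 kcal/mol, the gap of a pair by a median of 0.4 kcal/mol, signs left aside; eight of ten gaps keep within 1.0 kcal/mol; where the gap is called in electronic energy, in 104 pairs, the order holds in free energy in 93, turns in none and is too close to call in 11; this pair is among those counted. Where a further pair of the class comes in, the gap in free energy is usually found within 1.0 kcal/mol of the gap in electronic energy; against a gap's 0.4 kcal/mol, a barrier's own median move is 2.2 kcal/mol: twice as much or more; what is counted is how the change of the kind of energy carries through a pair, not the error of the harmonic treatment. For this pair the gap's move is 0.5 kcal/mol: within the 1.0 kcal/mol of eight in ten; the order of the two is too close to call in electronic energy and called in free energy, with the 3-furyl member the lower.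

How often such an estimate holds was counted on some computed cases of the class; for further cases it may hold less often.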